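`C=C(O[Si](C)(C)C)/[CH:6]=[CH:4]\[CH:8]=[CH:7]/[CH3:5]`

What is the barrier of the step below, and in which kinds of energy can its one saddle point be quoted?

C6 is bonded to the carbon that carries the trimethylsilyloxy group and a terminal methylene. C5 is the methyl carbon at the other end of the chain that runs through C4, C8 and C7. The reaction as drawn is `C=C(O[Si](C)(C)C)/[CH:6]=[CH:4]\[CH:8]=[CH:7]/[CH3:5]>>C=C(O[Si](C)(C)C)[CH2:6]/[CH:4]=[CH:8]\[CH:7]=[CH2:5]`. The H5-C6 bond forms and the H5-C5 bond breaks. C5-C7 rises to a double bond and C8-C4 rises to a double bond. C7-C8 drops to a single bond and C4-C6 drops to a single bond. As drawn, from left to right, this step is a [1,5]-sigmatropic hydrogen shift.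

The forecaster mistakenly reasoned that the cis double bonds would let the chain ends approach with no prior rotation, when in fact the diene must first turn about the C8-C4 single bond from s-trans to s-cis. It reasoned that the barrier would be that of the intrinsic shift, since a carbon-hydrogen bond would have to be partly broken at the saddle point. The forecaster expected the silyl enol ether at the receiving end to trim that barrier through some delocalization in the transition state. The forecaster reasoned that the product would lose the conjugated triene of the reactant. It thought that the enol ether would be cut off from the new diene. It expected a less substituted terminal alkene to cost energy as well. The forecaster expected some relief in the cis internal diene to offset this in part. It concluded that the step should be uphill.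

Throughout what follows, energies are given in electronic energy at ωB97M-V/def2-TZVP//B3LYP-D3(BJ)/def2-SVP in the gas phase, unless something else is named, and a barrier is counted from the reactant at its lowest located minimum. For this step the calculation finds a 40.7 kcal/mol barrier in electronic energy above the reactant at its lowest located minimum at ωB97M-V/def2-TZVP//B3LYP-D3(BJ)/def2-SVP in the gas phase. As to the height of that climb, the blind forecast of 34.0 kcal/mol for the barrier in electronic energy above the reactant at its lowest located minimum at ωB97M-V/def2-TZVP//B3LYP-D3(BJ)/def2-SVP in the gas phase came out 6.7 kcal/mol too low.

Zero-point energy is the vibrational energy that a molecule retains in its lowest vibrational state. With that term in place, the step has a 37.5 kcal/mol barrier in electronic energy with zero-point energy above the reactant at its lowest located minimum at ωB97M-V/def2-TZVP//B3LYP-D3(BJ)/def2-SVP in the gas phase. Next comes a 36.8 kcal/mol barrier in enthalpy above the reactant at its lowest located minimum at ωB97M-V/def2-TZVP//B3LYP-D3(BJ)/def2-SVP in the gas phase. Next in line stands a 38.4 kcal/mol barrier in free energy (harmonic, 1 atm) above the reactant at its lowest located minimum at ωB97M-V/def2-TZVP//B3LYP-D3(BJ)/def2-SVP in the gas phase. The treatment of the low modes leads to a 38.3 kcal/mol barrier in free energy (low modes after Grimme, 1 atm) above the reactant at its lowest located minimum at ωB97M-V/def2-TZVP//B3LYP-D3(BJ)/def2-SVP in the gas phase. The switch of standard state leads to a 38.4 kcal/mol barrier in free energy (harmonic, 1 M) above the reactant at its lowest located minimum at ωB97M-V/def2-TZVP//B3LYP-D3(BJ)/def2-SVP in the gas phase. Both changes at once give a 38.3 kcal/mol barrier in free energy (low modes after Grimme, 1 M) above the reactant at its lowest located minimum at ωB97M-V/def2-TZVP//B3LYP-D3(BJ)/def2-SVP in the gas phase.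

The path ends with a reaction energy in electronic energy between the minima at the two ends of the path at ωB97M-V/def2-TZVP//B3LYP-D3(BJ)/def2-SVP in the gas phase that comes to 0.8 kcal/mol. The same two minima carry a reaction energy in electronic energy between the minima at the two ends of the path at B3LYP-D3(BJ)/def2-SVP in the gas phase that comes to 2.5 kcal/mol. The step also has a reaction energy in electronic energy between the separate, relaxed molecules of the two sides at ωB97M-V/def2-TZVP//B3LYP-D3(BJ)/def2-SVP in the gas phase that comes to 1.6 kcal/mol. The blind forecast of 4.0 kcal/mol for the reaction energy in electronic energy between the separate, relaxed molecules of the two sides at ωB97M-V/def2-TZVP//B3LYP-D3(BJ)/def2-SVP in the gas phase came out 2.4 kcal/mol too high.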